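`CO[C:9](C)=[C:1]=O.CC(C)[CH:5]=[O:8]`

Two new bonds to make, C9-C5 and C1-O8, each running from one molecule to the other. Nothing breaks outright. C9-C1 drops to a single bond, and C5-O8 drops to a single bond. The whole change as drawn: `CO[C:9](C)=[C:1]=O.CC(C)[CH:5]=[O:8]>>CO[C@:9]1(C)[C:1](=O)[O:8][C@H:5]1C(C)C`.

One molecule is `CO[C:9](C)=[C:1]=O`, a ketene. C1 is its central carbon, with a double bond to its own oxygen and a double bond to C9. C9 is the end carbon and carries two groups: a methoxy group, attached through its oxygen, and a methyl group. There is no hydrogen on C9 or on C1.

The other molecule is `CC(C)[CH:5]=[O:8]`, isobutyraldehyde. C5 is the carbonyl carbon and O8 the carbonyl oxygen. C5 carries one hydrogen and an isopropyl group, so the branching carbon of that group sits directly on a reacting atom.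

The product is `CO[C@:9]1(C)[C:1](=O)[O:8][C@H:5]1C(C)C`, a cyclic ester with a four-membered ring of three carbons and one oxygen. Walking round that ring: C9 is bonded to C1, C1 to O8, O8 to C5, and C5 back to C9. C1 is now the ester carbonyl carbon and still has the oxygen it brought from the ketene, outside the ring. O8, the aldehyde oxygen, is now the ring oxygen of the ester. C9 is a ring carbon with four bonds to non-hydrogen atoms, holding both the methoxy group and the methyl group. C5 sits next to it in the ring and still holds its hydrogen and its isopropyl group. No hydrogen moves, and every group stays on the carbon it came in on. C9 and C5 are both stereocentres in the product as drawn.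

A card of this reaction's class is counted over 32 reactions that we have computed ourselves, each with a path that joins its two ends; each is, as drawn, a [2+2] cycloaddition of a ketene with a carbonyl compound to a beta-lactone; all of them pair a disubstituted ketene with an aliphatic aldehyde, and vary in the second group, beside methyl, on the ketene's end carbon and in the group on the aldehyde's carbonyl carbon. Energies are electronic energies at ωB97M-V/def2-TZVP//B3LYP-D3(BJ)/def2-SVP in the gas phase; a barrier counts from the separated molecules. The card's barriers have a median of 22.8 kcal/mol; eight of ten lie between 16.3 kcal/mol and 26.7 kcal/mol. Tried on its own members, each left out in turn, the median of the others misses the calculated barrier by 3.5 kcal/mol on the mean; 25% of these estimates lie within two kcal/mol. Made without this reaction, the estimate is 22.9 kcal/mol. The calculation gives a barrier of 21.0 kcal/mol. That lies inside the span of the card's middle eight tenths. The estimate missed by 1.9 kcal/mol, too high; that is smaller than the card's mean error of 3.5 kcal/mol. At the saddle point, for C9-C5 the card's middle eight tenths run from 2.13 Å to 2.56 Å, the card's estimate is 2.35 Å, the calculated length 2.44 Å; for C1-O8 the card's middle eight tenths run from 1.66 Å to 2.14 Å, the card's estimate is 1.85 Å, the calculated length 1.72 Å. The saddle point is early, judged by how far the bond changes have come.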